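What does the allyl group do in this step, and how high does the barrier lie?

Good question; let us begin with the drawing: `O(C[CH:3]=[CH2:7])c1c2c3c([nH]c2c2c([c:2]1)C(NC2=O)=O)cccc3>>[C@H:3]1([c:2]2c(c3c4ccccc4[nH]c3c3c2C(NC3=O)=O)OC1)[CH2:7]`. On the left, C2 is a ring carbon that carries neither a hydrogen nor a substituent, and it is the radical centre. One neighbour of C2 is the ring carbon bearing the ether oxygen. The other neighbour is the ring carbon bearing one carbonyl group of the imide. The ether oxygen carries a methylene group, and this methylene group is bonded to C3. C3 is doubly bonded to C7, the terminal carbon of the allyl group. On the right, C2 and C3 are joined, and C7 is a radical carbon attached to C3.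

In kind, the step is a closure of a five-membered ring by an aryl radical at an allyl group.

So C3-C2 forms, and C7-C3 becomes single. How long is C3-C2 in the transition state, and what has become of C7-C3 there? The allyl group shows C7-C3 measuring 1.32 Å at the path's start. The calculation then has C3-C2 measuring 2.34 Å at the saddle point, beside a C7-C3 distance of 1.34 Å at the transition state. The optimised structures then show C3-C2 measuring 1.52 Å in the path's last minimum and C7-C3 measuring 1.49 Å at the product end.

Now for the height of the step, and for where it finishes. For the energies, values are gas-phase free energy (low modes treated after Grimme, at 298 K and 1 atm), counted from the reactant-side minimum. Both energies and geometries were produced by a neural network potential, OrbMol v2. This step has a 3.2 kcal/mol barrier. Its balance is a -34.9 kcal/mol reaction energy, between the minima at either end. The path started from one starting conformer. The potential was fitted to ωB97M-V in def2-TZVPD.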